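What is the barrier of the step `C[CH:6]=[O:8].C[C:5](=O)[NH2:2]>>C[C@H:6]([O:8][C:5](C)=O)[NH2:2]`, how far and which way is it corrected, and what margin does a further step of its class need? The ring of reacting atoms at the saddle point has four members: N2, C6, O8 and C5. The steps of one class all share one pattern of changing bonds between the same elements; in this step a carbon-nitrogen bond forms, a carbon-oxygen bond forms, a carbon-nitrogen bond breaks and a carbon-oxygen double bond becomes a single bond; the members are steps that start from two molecules, taken from a public data set and computed anew. Membership goes by the changing bonds and by which of them share an atom, not by what else the molecules bear; the largest member has 10 non-hydrogen atoms. One reactant is acetaldehyde, `C[CH:6]=[O:8]`. Its carbonyl carbon C6 bears a methyl group and a hydrogen atom, and its double bond runs to the oxygen atom O8. The other reactant is acetamide, `C[C:5](=O)[NH2:2]`. Its carbonyl carbon C5 bears a methyl group, a doubly bonded oxygen atom and the amino nitrogen N2, which carries two hydrogen atoms. The amide bond C5-N2 breaks, and the new bond N2-C6 forms. In the same step the new bond C5-O8 forms, and C6-O8 drops to a single bond. In the product, `C[C@H:6]([O:8][C:5](C)=O)[NH2:2]`, the new bonds give an ester group at O8 and a primary amino group at C6. C6 now bears N2, O8, a methyl group and a hydrogen atom, and is a stereocentre as drawn. O8 now bears two carbon atoms, and N2 bears one carbon atom and two hydrogen atoms. One level throughout, B3LYP-D3(BJ)/def2-SVP, geometries and harmonic frequencies included; 298.15 K, ideal gases at 1 atm each; in this class two molecules meet at the saddle point; each barrier is taken from the separated molecules. A Gibbs free energy of activation adds to the electronic barrier the changes in zero-point energy, thermal enthalpy and, times minus the temperature, entropy. This step's barrier: 34.5 kcal/mol in electronic energy, 51.1 kcal/mol in free energy; the correction is +16.6 kcal/mol. Taken alone the entropy term amounts to +15.4 kcal/mol; joining two freely moving molecules into one unit at the saddle point trades translation and rotation for vibration. 120 steps of the class are counted: their median correction is +14.0 kcal/mol, and four of five run from +11.8 kcal/mol to +15.4 kcal/mol; this step's correction lies over that range. For a further step of the class: its electronic barrier plus 14.0 kcal/mol, margin 2.2 kcal/mol: enough in at least four of five counted steps. 34.5 kcal/mol plus 14.0 kcal/mol makes 48.5 kcal/mol; computed: 51.1 kcal/mol; the gap, 2.6 kcal/mol, lies outside the margin.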